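`COC/[CH:7]=[CH:4]/[CH:1]=[CH2:8].FC(F)[CH:9]=[O:6]>>COC[C@H:7]1[CH:4]=[CH:1][CH2:8][C@@H:9](C(F)F)[O:6]1`

`c1coc(/[CH:7]=[CH:4]/[CH:1]=[CH2:8])c1.FC(F)[CH:9]=[O:6]>>FC(F)[C@@H:9]1[CH2:8][CH:1]=[CH:4][C@H:7](c2ccco2)[O:6]1`

Read from left to right, both reactions drawn here are of one class: each is a hetero-Diels-Alder reaction of a diene with a heterodienophile.

The single change between the two structures is the group on C7: the methoxymethyl member has a methoxymethyl group there, bound through its methylene carbon, and the 2-furyl member has a 2-furyl group, a five-membered oxygen ring bound through the ring carbon next to its oxygen. Everything else is shared. Each diene is an open chain of four carbons, C7, C4, C1 and C8, with double bonds drawn between C7 and C4 and between C1 and C8, and C8 is its unsubstituted methylene end. The partner in both reactions is difluoroacetaldehyde, whose carbonyl carbon C9 is double-bonded to O6 and carries a difluoromethyl group. Two bonds form, C8-C9 and C7-O6. C7 is thus an atom that gains a bond, and the varied group sits directly on it. C1-C4 rises to a double bond, while C8-C1, C4-C7 and C9-O6 each drops to a single bond. Each product is a dihydropyran, a six-membered ring of O6, C7, C4, C1, C8 and C9 with one double bond, between C1 and C4. Its ring oxygen O6 is flanked by C7, bearing the varied group, and C9, bearing the difluoromethyl group.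

At 1.0 kcal/mol or less a gap counts as too close to call; the zero of both barriers is the separated molecules; the numbers compared are electronic energies in the gas phase; the energies at both levels rest on the geometries optimised at B3LYP-D3(BJ)/def2-SVP. At B3LYP-D3(BJ)/def2-SVP one finds a barrier of 8.4 kcal/mol for the methoxymethyl member and of 11.2 kcal/mol for the 2-furyl member, a gap of 2.8 kcal/mol with the methoxymethyl member as the lower. At ωB97M-V/def2-TZVP, the methoxymethyl member has a barrier of 15.0 kcal/mol and the 2-furyl member one of 16.9 kcal/mol; between the two lies a gap of 1.9 kcal/mol, the methoxymethyl member being the lower. The methoxymethyl member's barrier moves by +6.6 kcal/mol from B3LYP-D3(BJ)/def2-SVP to ωB97M-V/def2-TZVP, the 2-furyl member's by +5.7 kcal/mol; with its sign, as the 2-furyl member's barrier less the methoxymethyl member's, the gap reads +2.8 kcal/mol and then +1.9 kcal/mol: a move of 0.9 kcal/mol. Over 761 counted pairs, made of 832 reactions of this class, a single barrier moves by a median of 5.4 kcal/mol, the gap of a pair by a median of 0.5 kcal/mol, signs left aside; eight of ten gaps stay within 1.0 kcal/mol; counted over the 535 pairs whose gap is called at B3LYP-D3(BJ)/def2-SVP: the same order at ωB97M-V/def2-TZVP in 495, the other order in 1, too close to call in 39; this pair is one of those counted. Should a further pair of this class come up, the estimate of the gap at ωB97M-V/def2-TZVP is the gap at B3LYP-D3(BJ)/def2-SVP, to within 1.0 kcal/mol in eight cases of ten; against a gap's 0.5 kcal/mol, a barrier's own median move is 5.4 kcal/mol: twice as much or more; what is counted is what the change of level does to a pair's gap, not the error of either level. The gap of this pair moves by 0.9 kcal/mol, which lies within the 1.0 kcal/mol that covers eight cases of ten; the methoxymethyl member has the lower barrier at B3LYP-D3(BJ)/def2-SVP and at ωB97M-V/def2-TZVP alike: the order holds.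

How often such an estimate holds was counted on some computed cases of the class; for further cases it may hold less often.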